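A: The step as drawn: `c1c(c(C)ccn1)-c1c2cnn(c2[n:3]cc1)C.[Cl:8][CH2:2]C(NC)=O>>[n+:3]1(c2n(ncc2c(cc1)-c1cnccc1C)C)[CH2:2]C(NC)=O.[Cl-:8]`. C2 is a methylene bonded to Cl8 and to the carbonyl carbon of an amide group whose nitrogen bears a methyl group. N3 is a ring nitrogen of the substrate's fused six-membered ring and carries no hydrogen. Its neighbours are an unsubstituted ring carbon and a fusion carbon, and that fusion carbon is bonded to the ring nitrogen bearing a methyl group.

B: Which bonds change?

A: N3-C2 forms and C2-Cl8 breaks. The product carries a positive charge on N3, beside a chloride ion. The step is a displacement of halide from an alkyl halide by a pyridine-type nitrogen.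

B: The substrate has a second ring nitrogen, in the other six-membered ring. Does it take part?

A: In the drawing, it keeps its bonds on both sides.

B: How long are N3-C2 and C2-Cl8 at the saddle?

A: The calculation finds 1.93 Å for N3-C2 and 2.36 Å for C2-Cl8 at the transition state. For comparison, it has C2-Cl8 measuring 1.79 Å in the path's first minimum and N3-C2 measuring 1.48 Å in the path's last minimum.

B: Can we put numbers on the bonding at that saddle point?

A: Here charges and Wiberg bond orders come from GFN2-xTB. The two bonds show an N3-C2 bond order of 0.41 in the transition structure and a C2-Cl8 bond order of 0.45.

B: Which partner gives electrons?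

A: The substrate has given up charge at the saddle point, and the chloroacetamide has taken up charge at the transition state.

B: How high is the climb?

A: For the energies, gas-phase free energy (298 K and 1 atm, low modes treated after Grimme) is meant, counted from the complex of both partners, unless noted. Both energies and geometries were obtained with OrbMol v2 (a neural network potential). This step has a barrier of 38.4 kcal/mol. The barrier belongs to one initial conformer. The potential imitates ωB97M-V with def2-TZVPD.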